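`C1COC([C:3]([CH2:7][CH2:6][CH:9]=[CH2:2])=[CH2:1])O1`

On the reacting atoms of this step stands one substituent: a cyclic acetal, attached through its acetal carbon to C3, while the other reacting atoms carry only hydrogen and the carbons of the open chain. The reaction as drawn is `C1COC([C:3]([CH2:7][CH2:6][CH:9]=[CH2:2])=[CH2:1])O1>>C1COC([C:3](=[CH2:7])[CH2:1][CH2:2][CH:9]=[CH2:6])O1`. As drawn, from left to right, this step is a Cope rearrangement.

In the reactant, C3 is an alkene carbon with three carbon neighbours: the methylene end C1, to which it is double-bonded, the chain carbon C7, and the acetal carbon. The acetal carbon bears one hydrogen and two oxygen atoms. The acetal is a ring of five atoms: that carbon, its two oxygen atoms and two methylene carbons. C7 and C6 are the two methylene groups of the chain, each with two hydrogen atoms and no substituent. C6 is joined to C9, which bears one hydrogen and is double-bonded to the methylene end C2, so the chain ends in a vinyl group. Read along its length, the reacting atoms run C1, C3, C7, C6, C9, C2, with a double bond at each end of this sequence and the single bond C6-C7 in its middle.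

In this step, C2-C1 forms, a new bond between the two methylene ends. C6-C7 breaks. C3-C1 drops to a single bond, and C2-C9 drops to a single bond as well. C7-C3 rises to a double bond, and C9-C6 rises to a double bond. One carbon-carbon bond is thus made, one is lost, and the two double bonds change places. In the product, C3 carries the acetal as it did in the reactant, but its double bond now goes to C7, which has become a methylene end. C1 and C2 are the methylene groups of the new chain, and C9 with C6 forms the new vinyl group. Without labels, the two sides are one and the same structure: C1 and C7 have exchanged roles, as have C2 and C6. At the saddle point the six reacting atoms form a ring with the shape of a chair.

At B3LYP-D3(BJ)/def2-SVP in the gas phase: electronic energies, counted from the minimum at the reactant end of the path; a bond's progress is the share made of its change in Wiberg bond order between the path's two ends. The barrier comes to 32.2 kcal/mol, the reaction energy to 0.0 kcal/mol. At the saddle point C2-C1 measures 2.04 Å (bond order 0.50) and C6-C7 measures 2.04 Å (bond order 0.50). The 509 steps of its class, computed alike, have a median of 49% for how far the two forming and breaking bonds have come at the saddle point, and eight of ten lie between 47% and 53%; here it is 50% on the mean: this step lies inside that span. Of these steps the half with a reaction energy of -2.0 kcal/mol or under has its saddle points at a median of 48%, the other half at 50%: in this class the bonds have come less far at the saddle points of the steps with the lower reaction energies; this step is of the half with the higher reaction energies. Three classes computed alike, in the order of their median reaction energies, each with that median and with the median of how far the bonds have come at its saddle points: a 1,3-dipolar cycloaddition of a nitrile imine to an alkyne, 149 steps: -107.9 kcal/mol, 15%; a 1,3-dipolar cycloaddition of an azide to an alkene, 434 steps: -21.0 kcal/mol, 35%; this step's class, 509 steps: -2.0 kcal/mol, 49%. Within 4 points of the median of this step's class: there lie eight of ten or more of its steps, and so much a next step of the class has to allow for; less far the lower that next step's reaction energy.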